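`CC[C@@H:9]1[C:8](=O)[C:4](OC)=[C:3]1OC`

You have an ethyl group and a hydrogen on C9, a methoxy group on each of C3 and C4, and a carbonyl oxygen on C8, and you can read all of that from the drawing: `CC[C@@H:9]1[C:8](=O)[C:4](OC)=[C:3]1OC>>CC/[CH:9]=[C:3](\OC)[C:4](OC)=[C:8]=O`. The step drawn here, read from left to right, is an electrocyclic ring opening of a cyclobutenone to a vinylketene. What is the molecule on the left? It is a four-membered ring that holds a ketone and one carbon-carbon double bond. Inside that ring, C9 is joined to the carbonyl carbon C8 on one side and to C3 on the other, while C3 and C4 share the double bond. C9 carries four different partners, so it is a stereocentre as drawn. And the molecule on the right? It is an open chain, and C8 is the central carbon of a ketene group, with only C4 and its oxygen as neighbours. Which bond is gone? C8-C9 breaks, and no new pair of atoms is joined. Which bonds change their drawn order? C8-C4 rises to a double bond, C3-C9 rises to a double bond, and C4-C3 drops to a single bond. C9 keeps one hydrogen and its ethyl group and is a stereocentre no longer. Electronic energies in the gas phase are used throughout; both levels are run on one set of geometries, from B3LYP-D3(BJ)/def2-SVP; a reaction energy is the difference between the minima at the two ends of the path. This step's reaction energy reads 18.3 kcal/mol at B3LYP-D3(BJ)/def2-SVP and 19.9 kcal/mol at ωB97M-V/def2-TZVP: the reaction energy shifts by +1.6 kcal/mol. For this class (127 counted steps), shifts run from +1.9 kcal/mol to +5.0 kcal/mol in eight cases of ten, with a median of +3.3 kcal/mol; among those counted, this step lies under that span. As to a further step of the class, add 3.3 kcal/mol to the value at B3LYP-D3(BJ)/def2-SVP, and the result estimates that step's reaction energy at ωB97M-V/def2-TZVP, allowing 1.7 kcal/mol, as far as that span reaches from the median; what the margin covers is the shift's spread among the counted steps, not the error of either level. On this step: 18.3 kcal/mol plus 3.3 kcal/mol gives 21.6 kcal/mol; the value computed at ωB97M-V/def2-TZVP is 19.9 kcal/mol; the two values lie 1.7 kcal/mol apart, inside the margin; a step beyond the span's end nearer the median can still lie inside the margin, which is the span's longer side.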